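The groups at the reacting atoms can be read off the drawing of the reaction, `CC[CH2:6][N:7]1[C@H](C)[CH2:4]1>>CC[CH-:6][N+:7]1=[CH:4][C@H]1C.[H][H]`: the reactant `CC[CH2:6][N:7]1[CH2:4][C@H]1C` is an aziridine, a three-membered ring that holds N7 and C4, and N7 carries a propyl group through its methylene carbon C6. In this step a hydrogen-hydrogen bond forms, two carbon-hydrogen bonds break and a carbon-nitrogen single bond becomes a double bond; the steps of its class, steps that start from one molecule, taken from two public data sets and computed anew, all share this pattern of bonds between the same elements. For the class it counts which bonds change and which of them share an atom, nothing else in the molecule; no member has more than 7 non-hydrogen atoms. C6 bears H6, a second hydrogen and an ethyl group. C4 is the ring methylene carbon: it bears H4 and a second hydrogen. The third ring atom, bonded to both N7 and C4, is an unlabelled stereocentre that carries a methyl group. H6 and H4 stand on two different carbons, and N7 lies between those carbons. C6-H6 breaks, C4-H4 breaks and H6-H4 forms, which gives dihydrogen, `[H][H]`. The other product, `CC[CH-:6][N+:7]1=[CH:4][C@H]1C`, is drawn with formal charges of opposite sign on neighbouring atoms: C6 now bears one hydrogen, the ethyl group and the negative charge, while N7 bears the positive charge and a drawn double bond to C4 within the ring. C4 now bears one hydrogen. Both barriers are electronic energies in the gas phase, counted from the minimum at the reactant end of the path, on geometries from B3LYP-D3(BJ)/def2-SVP. This step's barrier is 88.3 kcal/mol at M06-2X/def2-TZVP and 88.6 kcal/mol at ωB97M-V/def2-TZVP: it moves by +0.3 kcal/mol. That move has a median of +0.1 kcal/mol in its class (49 steps computed alike) and runs from -0.5 kcal/mol to +0.5 kcal/mol in eight of ten: this step lies inside that span. The class's median move is small, +0.1 kcal/mol, so it is the allowance that counts; what carries over to a next step computed alike is the barrier at M06-2X/def2-TZVP plus the class's median, with an allowance of 0.6 kcal/mol, as an estimate of the barrier at ωB97M-V/def2-TZVP: it held in eight of ten or more of these steps. This step's own barriers, 88.3 kcal/mol at M06-2X/def2-TZVP and 88.6 kcal/mol at ωB97M-V/def2-TZVP, differ by 0.3 kcal/mol; with the median added the sum reads 88.4 kcal/mol and misses by 0.2 kcal/mol: within the allowance. This step is itself among the 49 steps counted.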